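`C[C@:1]1(c2cccnc2)[CH2:7][O:2][C:5]1=O`

Study notes on the pyridine lactone, structures first.

Start with what sits where. C1 carries a methyl group and a pyridine ring, and one carbon stands between the point of attachment and the ring nitrogen. C1 is drawn as a stereocentre. Its other two bonds are ring bonds: one to C7, a methylene carbon, and one to C5, the carbonyl carbon of the lactone. C5 carries the exocyclic oxygen, drawn double, and has a single bond to O2. O2 links back to C7. The lactone ring has four members. The methyl and pyridine groups both stand on C1, and C7 carries only its two hydrogens beside its ring bonds.

The whole step as drawn is `C[C@:1]1(c2cccnc2)[CH2:7][O:2][C:5]1=O>>C[C:1](c1cccnc1)=[C:5]=O.[CH2:7]=[O:2]`.

As drawn, from left to right, this step is a [2+2] cycloreversion of a beta-lactone to a ketene and a carbonyl compound.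

Reading across the arrow: C1-C7 breaks and O2-C5 breaks. C1-C5 rises to a double bond and C7-O2 rises to a double bond. That leaves two molecules: `C[C:1](=[C:5]=O)c1cccnc1`, with the methyl and pyridine groups on C1 and the carbonyl oxygen on C5, and `[CH2:7]=[O:2]`, built from C7 and O2. On the product side C1 is a double-bonded carbon of the ketene. No hydrogen moves from one fragment to the other.

From these structures alone, what should happen? The forecaster reasoned that the substituents on C1 should matter most. It pictured partial negative or radical character on C1 as C1-C7 stretched, and it thought the pyridine ring would spread that character out. It also assumed that O2 would keep a partly donating contact with C5. The forecaster concluded that the two cleavages would be unequal in time: C1-C7 should lengthen first, and O2-C5 should give way afterwards. Even with that gap the forecaster expected one concerted stage, with no discrete intermediate on the way. The forecaster reasoned that the fragmentation would be uphill. A step like that should reach its transition state with both ring bonds largely broken, which should put it late on the path. For the height, the forecaster expected the pyridine and methyl groups to lower the barrier somewhat against an unsubstituted ring, and it estimated a figure from there.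

Time to follow the path. Energies are given in electronic energy at B3LYP-D3(BJ)/def2-SVP in the gas phase, unless something else is named, and a barrier is counted from the minimum at the reactant end of the path. By bond order is meant the Wiberg bond order in the IAO basis, by charge the IAO charge.

Two things to keep an eye on at each stop are the ring bonds on the breaking list: how long C1-C7 and O2-C5 are, and what bond order each has.

On the climb, 51% into the stretch of the path in which the bonds change, the electronic energy at B3LYP-D3(BJ)/def2-SVP in the gas phase stands at 45.6 kcal/mol above the minimum at the reactant end of the path; C1-C7 is 2.08 Å long (bond order 0.65), O2-C5 is 1.47 Å long (0.83).

Where along the stretch does the top of the climb lie? The transition state lies at 73% of the stretch of the path in which the bonds change. The blind forecast that the transition state would be late holds: judged by how far the bond changes have come, the transition state is late.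

And how high does the molecule have to go? The climb comes out as a barrier in electronic energy above the minimum at the reactant end of the path at B3LYP-D3(BJ)/def2-SVP in the gas phase that comes to 57.6 kcal/mol. Beside it stands a barrier in electronic energy above the minimum at the reactant end of the path at ωB97M-V/def2-TZVP//B3LYP-D3(BJ)/def2-SVP in the gas phase that comes to 63.5 kcal/mol. The blind forecast of 48.0 kcal/mol for the barrier in electronic energy above the minimum at the reactant end of the path at B3LYP-D3(BJ)/def2-SVP in the gas phase came out 9.6 kcal/mol too low.

Do the two breaking bonds go together or one after the other? C1-C7 reaches half of its change at 62% of the stretch of the path in which the bonds change, and O2-C5 reaches half of its change at 67% of that stretch. On that sequence, the blind forecast that C1-C7 would change before O2-C5 along the path stays open: the calculation does not settle it.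

For the overall profile, the forecast that the path would run in one stage holds: the path runs in one stage.

Now the molecule again, on the far side of the top, with the same two bonds to read.

74% into the stretch of the path in which the bonds change, the electronic energy at B3LYP-D3(BJ)/def2-SVP in the gas phase stands at 57.6 kcal/mol above the minimum at the reactant end of the path; C1-C7 is 2.34 Å long (bond order 0.28), O2-C5 is 1.86 Å long (0.37).

The point at 74% of that stretch is not the path's end: its energy stands 28.0 kcal/mol above the minimum at the product end of the path. The step has a reaction energy in electronic energy between the minima at the two ends of the path at B3LYP-D3(BJ)/def2-SVP in the gas phase that comes to 29.6 kcal/mol.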